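The reactant `OC1CNOC1` is a saturated ring of five atoms. Read with labels, `O[CH:5]1[CH2:6][O:8][NH:4][CH2:9]1`, it runs from C5 to C6, to O8, to N4, to C9 and back to C5. C5 bears a hydroxyl group, and it is the only ring atom with a substituent other than hydrogen. C6 and C9 are methylene groups, and N4 carries one hydrogen.

What has to happen to reach the products? In the whole step, `O[CH:5]1[CH2:6][O:8][NH:4][CH2:9]1>>O[CH:5]=[CH2:6].[O-:8][NH+:4]=[CH2:9]`, the ring is cut in two places. C5-C9 breaks and C6-O8 breaks. C5 and C6 stay joined and leave as `[CH2:6]=[CH:5]O`, in which C5-C6 rises to a double bond and the hydroxyl group still sits on C5. The remaining three atoms leave as `[CH2:9]=[NH+:4][O-:8]`, in which C9-N4 rises to a double bond, N4 is drawn with a positive charge and O8 with a negative one.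

How high would the climb be? The forecaster reasoned that two single bonds are traded for two pi bonds and a pair of separated charges. It reasoned that the step should therefore cost much energy, and that the barrier should lie above that cost.

Which cut would come first? The forecaster judged C6-O8 to be the weaker of the two breaking bonds. It thought that O8 could begin to take up negative charge while N4 turns toward its new double bond. The forecaster expected C6-O8 to loosen ahead of C5-C9.

Where would the top lie, and how many stages would there be? The forecaster argued that so costly a step should have a transition state with both bonds already long, so a late one was expected. It expected one continuous passage through this single transition state.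

Two conventions are needed for the path. On energies, barriers are counted from the minimum at the reactant end of the path; unless something else is named they are given in electronic energy, in the gas phase, at B3LYP-D3(BJ)/def2-SVP. On bonds, by bond order is meant the Wiberg bond order in the IAO basis.

Where do the two ring bonds stand at the start of the stretch? The calculation gives that 2% into the stretch of the path in which the bonds change, the electronic energy at B3LYP-D3(BJ)/def2-SVP in the gas phase stands at 8.5 kcal/mol above the minimum at the reactant end of the path; C5-C9 is 1.64 Å long (bond order 0.91), C6-O8 is 1.58 Å long (0.89).

Where is the top of the path? According to the calculation, the transition state lies at 50% of the stretch of the path in which the bonds change. On this matter, the blind forecast that the transition state would be late does not hold: judged by how far the bond changes have come, the transition state is central.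

How do the two cuts compare at that point? The calculation finds that at the transition state, C6-O8 and C5-C9 are about equally far along. On the sequence, the blind forecast that C6-O8 would change before C5-C9 along the path stays open: the calculation does not settle it.

How high is the top? The calculation gives a 42.7 kcal/mol barrier in electronic energy above the minimum at the reactant end of the path at B3LYP-D3(BJ)/def2-SVP in the gas phase. On the same geometries it also gives a 52.4 kcal/mol barrier in electronic energy above the minimum at the reactant end of the path at ωB97M-V/def2-TZVP//B3LYP-D3(BJ)/def2-SVP in the gas phase. As for the height, the blind forecast of 42.0 kcal/mol for the barrier in electronic energy above the minimum at the reactant end of the path at B3LYP-D3(BJ)/def2-SVP in the gas phase came out 0.7 kcal/mol too low, which counts as a hit.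

What is left of the two bonds at the product end? The calculation shows that 99% into the stretch of the path in which the bonds change, the electronic energy at B3LYP-D3(BJ)/def2-SVP in the gas phase stands at 28.7 kcal/mol above the minimum at the reactant end of the path; C5-C9 is 2.71 Å long (bond order 0.05), C6-O8 is 2.55 Å long (0.05).

Does anything interrupt the passage between the two ends? On the shape of the path, the blind forecast that the path would run in one stage holds: the path has a single stage.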